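`C=[CH:3][C:6](C)(C)[C:7](=O)[OH:5]`

Which of the bonds C3-O5, C6-C3 and C7-O5 have to be made and which broken in `C=[CH:3][C:6](C)(C)[C:7](=O)[OH:5]>>C[C:6](C)=[C:7]=O.C=[CH:3][OH:5]`? This step is classed by the bonds that change in it: a carbon-oxygen bond forms, a carbon-carbon bond breaks, a carbon-oxygen bond breaks and a carbon-carbon single bond becomes a double bond; the other members are steps that start from one molecule, taken from two public data sets and computed anew, that share this pattern. The sorting looks at the changing bonds and at which of them share an atom, at nothing beyond in the molecule; the members hold up to 10 non-hydrogen atoms.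

What does the starting molecule carry at these atoms? The reactant `C=[CH:3][C:6](C)(C)[C:7](=O)[OH:5]` is a carboxylic acid. Its carboxyl carbon C7 bears the carbonyl oxygen and the hydroxyl oxygen O5, and it is joined to C6. C6 is a quaternary carbon: it bears two methyl groups, C7 and a vinyl group. The vinyl group is attached through C3, the inner carbon of its double bond.

Which links are lost, and what do the reacting atoms make up on the way? C6-C3 breaks, and the vinyl group leaves C6. C7-O5 breaks, and the hydroxyl oxygen leaves C7. At the saddle point the reacting atoms C3, O5, C7 and C6 form a ring of four atoms.

What is new in the products? One molecule has become two. The enol `C=[CH:3][OH:5]` is vinyl alcohol, where C3-O5 is the new bond and C3 now bears the hydroxyl oxygen. The ketene `C[C:6](C)=[C:7]=O` has C6-C7 as its new double bond, and C6 now bears the two methyl groups and C7.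

Gas phase, electronic energies, barriers from the minimum at the reactant end of the path; the geometries come from B3LYP-D3(BJ)/def2-SVP. Between B3LYP/def2-SVP and B3LYP-D3(BJ)/def2-SVP this step's barrier moves by +0.1 kcal/mol: from 95.2 kcal/mol to 95.3 kcal/mol. The class's own record, 343 steps computed alike: a median move of -0.1 kcal/mol, eight of ten from -0.8 kcal/mol to +0.4 kcal/mol: this step lies inside that span. A small median move, -0.1 kcal/mol: the allowance is what to mind; take the barrier at B3LYP/def2-SVP of a next step computed alike and add the median of its class; the barrier at B3LYP-D3(BJ)/def2-SVP should lie within 0.7 kcal/mol of that: it held in eight of ten or more of these steps. 0.1 kcal/mol is this step's miss with nothing added, 0.2 kcal/mol its miss with the median added (95.2 kcal/mol gives 95.1 kcal/mol, against 95.3 kcal/mol at B3LYP-D3(BJ)/def2-SVP); the second is within the allowance; here the barrier at B3LYP/def2-SVP taken as it is lies nearer than the sum. This step belongs to the 343 steps counted.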